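`CC(=O)O[C:1]1=[CH:8][CH2:7]O[CH2:4]1`

Two methylene carbons flank the ring oxygen of the reactant, and an acetoxy group stands on the alkene carbon C1, which is bonded to one of them: `CC(=O)O[C:1]1=[CH:8][CH2:7]O[CH2:4]1>>CC(=O)O[c:1]1[cH:8][cH:7]o[cH:4]1.[H][H]`. The step drawn here, read from left to right, is a loss of dihydrogen from a five-membered ring (a 1,4-elimination across the ring).

The reactant is a dihydrofuran, a five-membered ring of four carbons and one oxygen, with an acetate ester attached to C1 through its single-bonded oxygen. Going round the ring from C1, the atoms are C8, C7, the ring oxygen and C4, and C4 is bonded to C1. C1 and C8 share the one carbon-carbon double bond of the ring; C1 bears the acetoxy oxygen and C8 bears one hydrogen. C7 and C4 are the two methylene carbons, each bonded to the ring oxygen and each carrying two hydrogens: H7 is one of those on C7, and H4 is one of those on C4. C7 has C8 as its carbon neighbour, and C4 has C1. The acetoxy group therefore stands on a neighbour of C4, and C8 separates it from C7. The ring oxygen lies between C7 and C4.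

The H7-C7 bond breaks and the C4-H4 bond breaks. The new H7-H4 bond forms, and these two atoms leave as dihydrogen. C7-C8 rises to a double bond, C1-C4 rises to a double bond, and C8-C1 drops to a single bond. In the furan that results, C7 and C4 each bear one hydrogen, and the acetoxy group remains on C1.

The geometries come from B3LYP-D3(BJ)/def2-SVP; the barriers, electronic energies in the gas phase, count from the reactant at its lowest located minimum. +3.1 kcal/mol: by so much this step's barrier moves from B3LYP-D3(BJ)/def2-SVP, 52.8 kcal/mol, to ωB97M-V/def2-TZVP, 55.9 kcal/mol. The class's own record, 149 steps computed alike: a median move of +2.8 kcal/mol, eight of ten from +2.2 kcal/mol to +3.6 kcal/mol: this step lies inside that span. The barrier at B3LYP-D3(BJ)/def2-SVP with the class's median added came within 0.8 kcal/mol of the barrier at ωB97M-V/def2-TZVP in eight of ten or more of these steps: allow for as much on a next step of the class. This step's own sum, 55.6 kcal/mol, misses its barrier at ωB97M-V/def2-TZVP by 0.3 kcal/mol: within the allowance.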